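I start from the drawing: `COC(OC)[CH2:2][C:8][O:3]C>>COC(OC)/[CH:2]=[CH:8]\[O:3]C`. C8 carries a methoxy group through O3, and it has only two bonds drawn, one to O3 and one to C2. C2 is its neighbour. It holds H2, a second hydrogen and a carbon bearing two methoxy groups. The step drawn here, read from left to right, is a 1,2-shift of hydrogen in a singlet carbene.

I write down what must change. H2-C2 breaks. H2-C8 forms. C2-C8 gains double-bond character. Now my questions. Where is H2 at the saddle point? How far has each bond come there? What happens to the bond from C8 to its methoxy oxygen? What happens to the charge on the moving hydrogen and on the carbon receiving it? How high is the climb, and where does the step end?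

I begin with the distances. H2 starts with H2-C2 at 1.11 Å at the reactant end of the path. The optimised saddle point has H2-C8 at 1.33 Å and H2-C2 at 1.33 Å at the transition state.

Next I need a measure of progress. Here, by bond order is meant the Wiberg bond order in the IAO basis, by charge the IAO charge, at B3LYP-D3(BJ)/def2-SVP. At the saddle point I read an H2-C8 bond order of 0.44 at the transition state and an H2-C2 bond order of 0.46. H2-C8 has made 46% of its change in bond order, and H2-C2 has made 50% of its change in bond order. This is a central transition state. Along the path the bonds change in one stage.

Now the two heavy-atom bonds at C8. The same structure has a C2-C8 bond order of 1.44 at the transition state and an O3-C8 bond order of 1.23.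

On to the charges. H2 carries a charge of 0.15 e on H2 at the reactant end of the path, and I set beside it a charge of 0.23 e on H2 at the transition state. C8 carries a charge of -0.01 e on C8 at the reactant end of the path, and I set beside it a charge of -0.09 e on C8 at the transition state.

That leaves the energy. I fix my terms: energies are given in electronic energy at ωB97M-V/def2-TZVP//B3LYP-D3(BJ)/def2-SVP in the gas phase and a barrier is counted from the reactant at its lowest located minimum, unless something else is named. The climb to the saddle point comes out as a 26.1 kcal/mol barrier at ωB97M-V/def2-TZVP//B3LYP-D3(BJ)/def2-SVP in the gas phase, in electronic energy, above the reactant at its lowest located minimum. The step ends with a reaction energy of -44.0 kcal/mol at ωB97M-V/def2-TZVP//B3LYP-D3(BJ)/def2-SVP in the gas phase, in electronic energy, between the reactant and the product, each at its lowest located minimum.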